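Let us put the reactant on the board, `C[C:5]1=[C:8](N)[NH:6][C:3]1=O`, and read it as drawn. It is a ring of four atoms: C3, C5, C8 and N6. C3 carries the carbonyl oxygen. C5 carries a methyl group and is drawn with a double bond to C8. C8 carries an amino group outside the ring. N6 has one hydrogen and sits between C8 and C3.

Now the product, `[H]/[N:6]=[C:8](/N)[C:5](C)=[C:3]=O`. The ring is gone and we have an open chain. Comparing the two drawings, N6-C3 breaks. C3-C5 rises to a double bond, so C3 ends up doubly bonded on both sides, to its oxygen and to C5. C8-C5 drops to a single bond. N6-C8 rises to a double bond, and N6 keeps its hydrogen. All four reacting atoms are the ring atoms themselves, so the transition state is a ring of four atoms.

What would one expect from the drawings alone? The forecaster reasoned that the electrons would reorganise in a single sweep as the ring opens, so it expected no intermediate and only one saddle point. For the height of the climb, the forecaster argued that the opening of a small ring should keep the barrier from being extreme. Against that, the forecaster reasoned that the reactant should be strongly stabilised by donation from the amino group and from N6 into the carbonyl group, and that the opening would destroy part of this. The forecaster thought the ketene end would be only weakly stabilised, and it reasoned that these two sides should be balanced against each other in the guess for the barrier. On the position, the forecaster pictured a stretched N6-C3 with the imine and ketene characters only partly formed, so it expected a transition state roughly midway.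

Now we walk the path. Two conventions for the board: by bond order is meant the Wiberg bond order in the IAO basis, and unless something else is named, an energy here is an electronic energy at B3LYP-D3(BJ)/def2-SVP in the gas phase, and a barrier is counted from the minimum at the reactant end of the path.

The bond to watch is the one between the ring nitrogen and the carbonyl carbon, on the reactant side of the hill. In the calculation, 26% into the stretch of the path in which the bonds change, the electronic energy at B3LYP-D3(BJ)/def2-SVP in the gas phase stands at 8.4 kcal/mol above the minimum at the reactant end of the path; N6-C3 is 1.77 Å long (bond order 0.67).

Next question: how high is the top? The calculation puts there a barrier of 17.0 kcal/mol in electronic energy above the minimum at the reactant end of the path at B3LYP-D3(BJ)/def2-SVP in the gas phase. On the same geometries, the second level gives a barrier of 19.2 kcal/mol in electronic energy above the minimum at the reactant end of the path at ωB97M-V/def2-TZVP//B3LYP-D3(BJ)/def2-SVP in the gas phase. On the height, the blind forecast of 36.0 kcal/mol for the barrier in electronic energy above the minimum at the reactant end of the path at B3LYP-D3(BJ)/def2-SVP in the gas phase came out 19.0 kcal/mol too high.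

Where along the way does that top sit? In the calculation, the transition state lies at 64% of the stretch of the path in which the bonds change. On the position, the blind forecast that the transition state would be central does not hold: judged by how far the bond changes have come, the transition state is late.

Then we look at the same bond on the product side of the top. There the calculation shows that 74% into the stretch of the path in which the bonds change, the electronic energy at B3LYP-D3(BJ)/def2-SVP in the gas phase stands at 15.5 kcal/mol above the minimum at the reactant end of the path; N6-C3 is 2.23 Å long (bond order 0.25).

What remains is the shape of the path as a whole: the blind forecast that the path would run in one stage holds: the path has a single stage.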